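`N/[CH:1]=[CH:6]\C[N:4]=[C:7]=O`

Two bonds have to be made here: C1-C7 forms and C6-N4 forms. In the starting material `N/[CH:1]=[CH:6]\C[N:4]=[C:7]=O`, C1 and C6 are the two carbons of the alkene; C1 carries the amino group and C6 carries the methylene group that leads on to N4. N4 and C7 are the nitrogen and the carbon of the isocyanate group at the other end of the chain. As the new bonds close, C1-C6 drops to a single bond and N4-C7 drops to a single bond, while the carbonyl oxygen stays on C7. The product `N[C@H:1]1[C:7](=O)[N:4]2C[C@H:6]21` is bicyclic: a four-membered lactam made of C1, C7, N4 and C6, sharing its C6-N4 edge with a three-membered ring that is completed by the methylene carbon. At the saddle point the reacting atoms form a ring of four atoms.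

A chemist reading such a result has practical questions. How high is the climb to that saddle point? And how much does the answer depend on the level that is asked? A convention comes before any energy: the level is B3LYP-D3(BJ)/def2-SVP in the gas phase and the energies are given in electronic energy, unless something else is named; a barrier is counted from the minimum at the reactant end of the path. The saddle point and the minima on both sides were optimised there, and each other level is a single point on those geometries.

The shifts come before the barriers. For the dispersion correction, at B3LYP-D3(BJ)/def2-SVP, in electronic energy, the D3(BJ) dispersion term moves the barrier, counted from the minimum at the reactant end of the path, by 0.6 kcal/mol, which counts as about the same. For the other level, in electronic energy in the gas phase, the change from B3LYP-D3(BJ)/def2-SVP to M06-2X/def2-TZVP//B3LYP-D3(BJ)/def2-SVP moves the barrier, counted from the minimum at the reactant end of the path, by 0.7 kcal/mol, which counts as about the same.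

Now the barriers themselves: the calculation finds that, with the saddle point and the minima on both sides kept as optimised at B3LYP-D3(BJ)/def2-SVP, the barrier in electronic energy above the minimum at the reactant end of the path in the gas phase comes to 64.1 kcal/mol at B3LYP-D3(BJ)/def2-SVP, 64.7 kcal/mol at B3LYP/def2-SVP and 63.4 kcal/mol at M06-2X/def2-TZVP.

That leaves the energy of the bicyclic product against the open chain. The calculation gives a reaction energy of 41.8 kcal/mol in electronic energy between the minima at the two ends of the path at B3LYP-D3(BJ)/def2-SVP in the gas phase. Next comes a reaction energy of 41.9 kcal/mol in electronic energy between the minima at the two ends of the path at B3LYP/def2-SVP//B3LYP-D3(BJ)/def2-SVP in the gas phase. The third value is a reaction energy of 34.4 kcal/mol in electronic energy between the minima at the two ends of the path at M06-2X/def2-TZVP//B3LYP-D3(BJ)/def2-SVP in the gas phase.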